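Let us put the starting molecule on the board, `O=[C:2](O)[NH:7][CH:1](O)[OH:5]`, and read what sits around the reacting atoms. N7 stands in the middle. On one side it is bonded to C2, a carbonyl carbon that also carries a hydroxyl group. On the other side it is bonded to C1, a carbon with one hydrogen and two hydroxyl groups; one of those hydroxyl oxygens is O5. N7 itself bears a hydrogen.

Now the products, `[H]/[N:7]=[CH:1]\O` and `O=[C:2](O)[OH:5]`. O5, still with its hydrogen, ends up on C2. The hydroxyl group moves across from one neighbour of N7 to the other. We write the changes down one by one. C2-O5 forms. N7-C2 breaks. C1-O5 breaks. C1-N7 rises to a double bond. The four labelled atoms, C1, N7, C2 and O5, are the whole of the reacting set, and at the saddle point they form a ring of four atoms.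

The saddle point and the minima on both sides of it were optimised at B3LYP-D3(BJ)/def2-SVP in the gas phase. Every other level we look at is a single point on those geometries. That leaves us with questions. How high is the barrier for this hydroxyl shift? How much does that number move when we change the level? And what does the dispersion term do to it?

Before any number goes on the board we fix our convention: energies are given in electronic energy at B3LYP-D3(BJ)/def2-SVP in the gas phase, unless something else is named, and a barrier is counted from the minimum at the reactant end of the path.

We take the shifts before the barriers, and we begin with the dispersion term. The calculation shows that at B3LYP-D3(BJ)/def2-SVP, in electronic energy, the D3(BJ) dispersion term moves the barrier, counted from the minimum at the reactant end of the path, by 0.6 kcal/mol, which counts as about the same.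

Next we turn to the two remaining levels, one at a time. According to the calculation, going from B3LYP-D3(BJ)/def2-SVP to M06-2X/def2-TZVP//B3LYP-D3(BJ)/def2-SVP, in electronic energy in the gas phase, raises the barrier, counted from the minimum at the reactant end of the path, by 3.3 kcal/mol.

For the remaining level the calculation shows that going from B3LYP-D3(BJ)/def2-SVP to ωB97M-V/def2-TZVP//B3LYP-D3(BJ)/def2-SVP, in electronic energy in the gas phase, moves the barrier, counted from the minimum at the reactant end of the path, by 0.2 kcal/mol, which counts as about the same.

With the shifts on the board we write the barriers themselves, in the same order of levels. For the level of the geometries the calculation gives a 62.2 kcal/mol barrier in electronic energy above the minimum at the reactant end of the path at B3LYP-D3(BJ)/def2-SVP in the gas phase. Beside it the calculation gives a 62.8 kcal/mol barrier in electronic energy above the minimum at the reactant end of the path at B3LYP/def2-SVP//B3LYP-D3(BJ)/def2-SVP in the gas phase. Then comes a 65.4 kcal/mol barrier in electronic energy above the minimum at the reactant end of the path at M06-2X/def2-TZVP//B3LYP-D3(BJ)/def2-SVP in the gas phase. The fourth entry in the column is a 62.4 kcal/mol barrier in electronic energy above the minimum at the reactant end of the path at ωB97M-V/def2-TZVP//B3LYP-D3(BJ)/def2-SVP in the gas phase.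

What about the energy of the step from end to end? We keep the order of levels. The calculation gives a reaction energy in electronic energy between the minima at the two ends of the path at B3LYP-D3(BJ)/def2-SVP in the gas phase that comes to 9.7 kcal/mol. Beside it we write a reaction energy in electronic energy between the minima at the two ends of the path at B3LYP/def2-SVP//B3LYP-D3(BJ)/def2-SVP in the gas phase that comes to 8.5 kcal/mol. Then we have a reaction energy in electronic energy between the minima at the two ends of the path at M06-2X/def2-TZVP//B3LYP-D3(BJ)/def2-SVP in the gas phase that comes to 12.4 kcal/mol. The calculation closes the column with a reaction energy in electronic energy between the minima at the two ends of the path at ωB97M-V/def2-TZVP//B3LYP-D3(BJ)/def2-SVP in the gas phase that comes to 11.1 kcal/mol.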